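A: The step as drawn is `c1(Cn2nc(C)c(C[N:7]([C@@H](C(=O)O)C)C)c2C)ccccc1Cl.C[CH2:5][Br:3]>>Cc1nn(Cc2ccccc2Cl)c(C)c1C[N@+:7](C)([C@H](C)C(=O)O)[CH2:5]C.[Br-:3]`. N7 carries three carbon groups: a methyl group, a methylene that ties it to a five-membered ring, and a carbon bearing a methyl group and the carboxylic acid group. That ring holds two adjacent nitrogens, two methyl groups and, on one nitrogen, a chlorinated benzyl group. C5 carries a methyl group, two hydrogens and Br3.

B: What has to change?

A: N7-C5 forms and C5-Br3 breaks. In the product N7 bears four carbon groups and a formal positive charge, and Br3 is a bromide ion.

B: What happens here is a halide displacement at carbon by a tertiary amine. How long is C5-Br3 in the reactant?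

A: The computed structure has a C5-Br3 distance of 1.96 Å at the path's reactant end.

B: And at the saddle point, how long are both bonds?

A: The optimised structure has lengths of 2.03 Å for N7-C5 and 2.58 Å for C5-Br3 at the saddle point. In what comes next, charges and Wiberg bond orders come from GFN2-xTB.

B: On that scale, what are the two bonds at the transition state?

A: The computation yields N7-C5 with a bond order of 0.35 in the transition structure, beside C5-Br3 with a bond order of 0.51.

B: Which partner gives electrons?

A: The substrate has given up charge at the transition state, and the bromoethane has taken up charge at the transition state.

B: And N7-C5 in the product?

A: The optimised product has N7-C5 at 1.52 Å at the path's product end.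

B: What is the barrier?

A: Both energies and geometries were computed with the neural network potential OrbMol v2. Gas-phase electronic energy is meant, counted from the partners' complex, unless said otherwise. For this step the calculation yields a barrier that comes to 32.7 kcal/mol. The path was traced from one starting conformer. The potential imitates ωB97M-V in def2-TZVPD.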